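The groups on and next to the reacting atoms can be read straight off the reaction as drawn: `CC(=O)[N-:8]/[N+:5](C)=[N:3]/C.C[C:7]#[C:6]Br>>CC(=O)[N:8]1[N:5](C)[N:3](C)[C:6](Br)=[C:7]1C`. As drawn, from left to right, this step is a 1,3-dipolar cycloaddition of an azimine to an alkyne.

The azimine `CC(=O)[N-:8]/[N+:5](C)=[N:3]/C` is a chain of three nitrogens. N8 at one end carries an acetyl group and a formal negative charge; N5 in the middle carries a methyl group and a formal positive charge; N3 at the other end carries a methyl group and is joined to N5 by a double bond. N5 is joined to N8 by a single bond. The carbonyl carbon of the acetyl group is the neighbour of N8 and stands outside the set of reacting atoms. The alkyne `C[C:7]#[C:6]Br` has a triple bond between C6 and C7, with bromine on C6 and a methyl group on C7. The new bonds pair the ends of the chain with the ends of the triple bond: N3 with the bromine-bearing C6, and N8 with the methyl-bearing C7. Two bonds form, N3-C6 and N8-C7. N3-N5 drops to a single bond. C6-C7 drops to a double bond. At the saddle point the reacting atoms N3, N5, N8, C6 and C7 form a ring of five atoms. In the product `CC(=O)[N:8]1[C:7](C)=[C:6](Br)[N:3](C)[N:5]1C` a five-membered ring of three nitrogens and two carbons is new; N3 and N5 each bear a methyl group, N8 the acetyl group, C6 the bromine and C7 a methyl group, and no atom carries a formal charge.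

Both barriers count from the separated molecules, at B3LYP-D3(BJ)/def2-SVP in the gas phase, with geometries and harmonic frequencies of that level; in this class two molecules meet at the saddle point. Zero-point energy is what a molecule's vibrations keep at absolute zero; a barrier takes in its change from starting point to saddle point. 4.6 kcal/mol in electronic energy, 5.8 kcal/mol with zero-point energy: a correction of +1.2 kcal/mol. Four in five of 338 counted reactions of the class show a correction from +0.7 kcal/mol to +1.3 kcal/mol, median +1.0 kcal/mol. A margin of 0.3 kcal/mol around the electronic barrier plus 1.0 kcal/mol took in at least four in five of these reactions: keep it for a further reaction. Here: 5.6 kcal/mol by the sum, 5.8 kcal/mol by the calculation: 0.2 kcal/mol apart, inside the margin.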